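`C[N+:2]([B-:5](F)(F)[CH2:6][C:4](C#N)=[CH2:3])=[CH2:1]>>C[N:2]([B:5](F)F)[CH2:1][CH2:3][C:4](C#N)=[CH2:6]`

`C[N+:2]([B-:5](F)(F)[CH2:6][C:4](c1c(F)c(F)c(F)c(F)c1F)=[CH2:3])=[CH2:1]>>C[N:2]([B:5](F)F)[CH2:1][CH2:3][C:4](c1c(F)c(F)c(F)c(F)c1F)=[CH2:6]`

Each of the two reactions drawn here, read from left to right, is a transfer of the allyl group from boron to the imine carbon within the adduct of an allylborane with an imine, over a ring of six, giving an aminoborane.

The frame is the same in the cyano member and the pentafluorophenyl member. Each reactant is one neutral molecule with two formal charges, a positive N2 and a negative B5, joined by the B5-N2 bond. N2 carries a methyl group and stands in a double bond to the methylene carbon C1. B5 carries two fluorine atoms and the allyl chain, attached through its methylene carbon C6. C6 is bonded to C4, and C4 stands in a double bond to the terminal methylene carbon C3. The atoms C1, N2, B5, C6, C4 and C3 make up the ring of six in which the bonds change. In both reactions C3-C1 forms and C6-B5 breaks. In the same step C4-C6 rises to a double bond, while C3-C4 and N2-C1 each drop to a single bond. The two members differ in one group, the substituent on C4: a cyano group in the cyano member, and in the pentafluorophenyl member a pentafluorophenyl group, whose ring carries five fluorine atoms. C4 is neither the atom at which the new bond forms nor an atom of the bond that breaks; it stands directly next to both C3 and C6. In each product N2 bears the methyl group, the boron with its two fluorine atoms, and C1. The chain runs from C1 through C3 to C4, which keeps its group and stands in a double bond to the terminal methylene carbon C6.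

One set of geometries, from B3LYP-D3(BJ)/def2-SVP, serves both levels; a gap is called only where it is larger than 1.0 kcal/mol; electronic energy and the gas phase apply to every barrier here; the zero of both barriers is the reactant at its lowest located minimum.

The cyano member comes to a barrier of 10.4 kcal/mol at B3LYP-D3(BJ)/def2-SVP, the pentafluorophenyl member to one of 7.1 kcal/mol; between the two lies a gap of 3.3 kcal/mol, the pentafluorophenyl member being the lower.

The barriers at ωB97M-V/def2-TZVP are 15.0 kcal/mol for the cyano member and 11.1 kcal/mol for the pentafluorophenyl member; the gap is 3.9 kcal/mol, and the lower barrier is the pentafluorophenyl member's.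

Set against B3LYP-D3(BJ)/def2-SVP, ωB97M-V/def2-TZVP moves the cyano member's barrier by +4.6 kcal/mol and the pentafluorophenyl member's by +4.0 kcal/mol; the gap, the pentafluorophenyl member's barrier less the cyano member's, goes from -3.3 kcal/mol to -3.9 kcal/mol: a move of 0.6 kcal/mol.

Among 101 counted pairs that 97 reactions of the class form, by size, the median move is 4.1 kcal/mol for a barrier and 0.4 kcal/mol for a gap, and eight gaps of ten move by 0.7 kcal/mol or less; where the gap is called at B3LYP-D3(BJ)/def2-SVP, in 71 pairs, the order holds at ωB97M-V/def2-TZVP in 70, turns in none and is too close to call in 1; the count takes in this pair too.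

When a further pair of the class is taken up, what the gap is at B3LYP-D3(BJ)/def2-SVP serves as the estimate at ωB97M-V/def2-TZVP, and eight of ten stay within 0.7 kcal/mol of that; a barrier by itself moves by 4.1 kcal/mol in the median, at least twice as far as a gap (0.4 kcal/mol); none of these numbers says how accurate either level is.

The gap of this pair moves by 0.6 kcal/mol, which lies within the 0.7 kcal/mol that covers eight cases of ten; the order of the two holds, with the pentafluorophenyl member the lower at B3LYP-D3(BJ)/def2-SVP as at ωB97M-V/def2-TZVP.

How often such an estimate holds was counted on some computed cases of the class; for further cases it may hold less often.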